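`N#CC[CH2:5][C:1][Cl:8]`

H5-C1 forms and H5-C5 breaks in the reaction as drawn: `N#CC[CH2:5][C:1][Cl:8]>>N#CC/[CH:5]=[CH:1]/[Cl:8]`. As drawn, from left to right, this step is a 1,2-shift of hydrogen in a singlet carbene. On the left stands `N#CC[CH2:5][C:1][Cl:8]`, a chain of four carbons with the cyano group at one end and the carbene carbon C1 at the other. The chlorine atom Cl8 sits on C1, and C1 bears no hydrogen. C5 is the methylene carbon joined to C1, and H5 is one of its two hydrogens. A cyanomethyl group sits on C5. On the right stands `N#CC/[CH:5]=[CH:1]/[Cl:8]`, a nitrile whose chain ends in a chlorine-bearing carbon-carbon double bond. C5-C1, drawn as a single bond on the left, rises to a double bond on the right. Each of C5 and C1 bears one hydrogen in the product. The drawing places Cl8 and the cyanomethyl group trans across the new double bond. Energies, geometries and harmonic frequencies alike come from B3LYP-D3(BJ)/def2-SVP, gas phase; a reaction energy here is the product side's energy less the reactant side's, taken between the reactant and the product, each at its lowest located minimum; in this class one molecule becomes another. For this step the calculation gives a reaction energy of -60.3 kcal/mol in electronic energy and of -58.8 kcal/mol with zero-point energy: its correction is +1.5 kcal/mol. Zero-point energy is what vibrations hold even at absolute zero; as many molecules leave as entered, and what changes is how stiff the vibrations are. Leaving the class aside and counting all 14,077 computed steps in which one molecule becomes another, none larger than 26 non-hydrogen atoms, the middle one of the corrections is 0.0 kcal/mol; four in five stay between -0.9 kcal/mol and +1.8 kcal/mol; without a class to go by, the estimate is the electronic reaction energy itself, give or take 1.8 kcal/mol. Set apart as this class, 117 counted steps show a median correction of +1.6 kcal/mol, with +0.8 kcal/mol to +2.0 kcal/mol for four in five; the step told here stands inside that range. On a further step of the class the estimate of the reaction energy with zero-point energy is its electronic reaction energy plus 1.6 kcal/mol, give or take 0.8 kcal/mol (how far that range reaches from its median); the margins told here describe the correction's spread, not the reaction energy's accuracy. Worked on this step, the rule by the count of molecules keeps -60.3 kcal/mol; computed: -58.8 kcal/mol; 1.5 kcal/mol apart, inside the count's margin of 1.8 kcal/mol. The class's rule, worked likewise: -60.3 kcal/mol plus 1.6 kcal/mol gives -58.7 kcal/mol, 0.1 kcal/mol from the computed -58.8 kcal/mol, inside the class's margin of 0.8 kcal/mol; the nearer estimate is the class's.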